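What happens when these two partners meet, and how high is the barrier of the step?

Begin with the ring of reacting atoms at the transition state, which has five members in this reaction: `C=C/[CH:3]=[N+:4](/C)[CH2-:9].C[Se][CH:6]=[CH2:1]>>C=C[C@@H:3]1[N:4](C)[CH2:9][C@@H:6]([Se]C)[CH2:1]1`. Three of those atoms, C3, N4 and C9, come from the nitrogen partner, `C=C/C=[N+](\[CH2-])C`, and the other two, C6 and C1, come from the selenium partner, `C=C[Se]C`.

Take the nitrogen partner atom by atom. C3 is joined to N4 by a double bond and carries a vinyl group. N4 is drawn with a plus sign and carries a methyl group. C9 is a methylene end, joined to N4 by a single bond and drawn with a minus sign. The two ends of this three-atom chain are C3 and C9. In the selenium partner, C6 and C1 share a double bond. C6 carries the selenium atom, which bears a methyl group, and C1 is a terminal methylene carbon.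

Now pair the ends as the product, `C=C[C@H:3]1[CH2:1][C@H:6]([Se]C)[CH2:9][N:4]1C`, has them. C3 is bonded to C1, and C9 is bonded to C6. So C3-C1 forms and C9-C6 forms, in the same step. C3-N4 drops to a single bond, and C1-C6 drops to a single bond. The vinyl group stays on C3, the methyl group stays on N4, the selenium stays on C6, and the vinyl double bond is drawn unchanged.

Walk around the product as drawn: from N4 to C3, on to C1, on to C6, on to C9 and back to N4. That is a saturated ring of five atoms with one nitrogen in it. C1 stands between the vinyl-bearing C3 and the selenium-bearing C6. Both C3 and C6 are stereocentres as drawn, and neither the plus sign nor the minus sign remains. The saddle point that joins these structures is the endo one.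

No structure was relaxed in a solvent: each number there rests on single points at the gas-phase geometries and is set against the gas phase; energies are electronic, at B3LYP-D3(BJ)/def2-SVP, the barrier counted from the complex of the two partners; 0.5 kcal/mol or less counts as about the same. For this endo saddle point the calculation gives a barrier of 3.2 kcal/mol in the gas phase. In acetonitrile the conductor-like model raises the barrier by 0.1 kcal/mol and SMD raises it by 0.1 kcal/mol: both count as about the same as in the gas phase. In toluene the conductor-like model raises the barrier by 0.1 kcal/mol and SMD raises it by 0.1 kcal/mol: both count as about the same as in the gas phase. Acetonitrile and toluene leave the barrier about where the other does, 0.0 kcal/mol apart, both in the conductor-like model. By charge is meant the IAO charge. The labelled atoms are C3, N4 and C9 of the nitrogen partner and C6 and C1 of the selenium partner, and at them C3-C1 forms, C9-C6 forms, C3-N4 drops to a single bond and C1-C6 drops to a single bond. Signs aside, the labelled atoms bear 0.12 e less charge at the transition state than at the reactant end of the path. Of every 100 steps computed alike whose labelled atoms bear over 0.10 e less charge, signs aside, at the transition state, acetonitrile in the conductor-like model lowers the barrier in 31, leaves it about the same in 36 and raises it in 33: this step is one of the 36 with about the same barrier; in SMD acetonitrile leaves this step's barrier about the same.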